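`COC[C:3](=[C:7]=[O:1])[C:4](C)=[O:9].C[C:6]#[CH:8]>>COC[c:3]1[c:7](=[O:1])[cH:8][c:6](C)[o:9][c:4]1C`

`COC[C:3](=[C:7]=[O:1])[C:4](C)=[O:9].CO[C:6]#[CH:8]>>COC[c:3]1[c:7](=[O:1])[cH:8][c:6](OC)[o:9][c:4]1C`

As drawn, from left to right, either reaction is a [4+2] cycloaddition of an alpha-oxoketene with an alkyne to a 4H-pyran-4-one.

The same ketene goes in on the left both times. In it, C3 is double-bonded to C7 and C7 is double-bonded to O1. C3 also holds a methoxymethyl group and an acetyl group, whose carbonyl carbon is C4 and whose oxygen is O9. The other partner is a terminal alkyne, with C8 bearing the hydrogen and triple-bonded to C6. In the methyl member and in the methoxy member alike, two new bonds form: O9-C6 and C7-C8. Nothing breaks outright as drawn, and the rest of the change is bookkeeping of bond orders: C4-C3 rises to a double bond, O9-C4 drops to a single bond, C3-C7 drops to a single bond, and C6-C8 drops to a double bond. The one group that differs stands on C6: a methyl group in the methyl member, a methoxy group in the methoxy member. C6 gains the bond to O9, and the group sits directly on it. Each product is a six-membered ring with one oxygen in it. In these products, C7 is the ketone carbon, C3 keeps the methoxymethyl group, C4 keeps its methyl group, and C6 keeps the varied group.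

Both members' barriers are counted from the separated molecules; each structure is the one optimised in the gas phase, with the solvent model added by a single-point calculation; every barrier below is an electronic energy at B3LYP-D3(BJ)/def2-SVP; which barrier is the lower is said only for gaps over 1.0 kcal/mol.

For the methyl member the barrier in the gas phase is 13.4 kcal/mol, for the methoxy member it is 4.3 kcal/mol: the methoxy member has the lower barrier, by 9.1 kcal/mol.

The barriers in a conductor-like polarizable continuum model of acetonitrile are 15.7 kcal/mol for the methyl member and 7.3 kcal/mol for the methoxy member; between the two lies a gap of 8.4 kcal/mol, the methoxy member being the lower.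

The change from the gas phase to the conductor-like model of acetonitrile moves the methyl member's barrier by +2.3 kcal/mol and the methoxy member's by +3.0 kcal/mol: the gap (the methoxy member's barrier less the methyl member's) goes from -9.1 kcal/mol to -8.4 kcal/mol and so moves by 0.7 kcal/mol.

With 301 pairs of 218 reactions of this class counted, the sizes of the moves have these medians: 2.6 kcal/mol for a barrier, 0.4 kcal/mol for a gap; for eight of ten gaps the move is 0.7 kcal/mol or less; 196 of the pairs have a gap that is called in the gas phase: in the conductor-like model of acetonitrile the order is kept in 170 of these, turned round in 2 and too close to call in 24; this pair is among those counted.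

When a further pair of the class is taken up, the gap in the conductor-like model of acetonitrile is estimated as the gap in the gas phase, plus or minus 0.7 kcal/mol in eight cases of ten; a single barrier is another matter: its median move, 2.6 kcal/mol, is at least twice the gap's, 0.4 kcal/mol; what is counted is what the change of medium does to a pair's gap, not the error of the continuum model.

For this pair the gap's move is 0.7 kcal/mol: within the 0.7 kcal/mol that covers eight cases of ten; and the order stands: the lower barrier is the methoxy member's in the gas phase and in the conductor-like model of acetonitrile.

How often such an estimate holds was counted on some computed cases of the class; for further cases it may hold less often.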